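`C[CH:5]=[O:4].C[CH:2](O)[NH2:3]`

How far apart do the two calculated barriers of this step lie, and what do I allow for on a next step of its kind?

Start with what is drawn, a methyl group and a hydrogen on the carbonyl carbon C5 of acetaldehyde, and a methyl group, a hydroxyl group and the hydrogen H2 on C2 of the amino alcohol, whose amino nitrogen N3 carries H3 and a second hydrogen: `C[CH:5]=[O:4].C[CH:2](O)[NH2:3]>>[H]/[N:3]=[C:2](/C)O.C[CH2:5][OH:4]`. The steps classed with this one are steps that start from two molecules, taken from a public data set and computed anew; they share one pattern of bonds with it: a carbon-hydrogen bond forms, a hydrogen-oxygen bond forms, a carbon-hydrogen bond breaks, a hydrogen-nitrogen bond breaks, a carbon-nitrogen single bond becomes a double bond and a carbon-oxygen double bond becomes a single bond. Membership goes by the changing bonds and by which of them share an atom, not by what else the molecules bear; the largest member has 9 non-hydrogen atoms.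

The step passes two hydrogens from the amino alcohol to acetaldehyde. H2 goes from carbon to carbon: C2-H2 breaks and H2-C5 forms. H3 goes from nitrogen to oxygen: N3-H3 breaks and H3-O4 forms. C2-N3 rises to a double bond, and C5-O4 drops to a single bond. At the saddle point the reacting atoms form a ring of six atoms: C2, N3, H3, O4, C5 and H2. One product is ethanol, in which C5 now bears two hydrogens and O4 carries the former H3 as its hydroxyl hydrogen. The other is the imidic acid form of acetamide, in which C2 now bears no hydrogen and is doubly bonded to N3, and N3 bears one hydrogen.

The geometries come from B3LYP-D3(BJ)/def2-SVP; the barriers, electronic energies in the gas phase, count from the separated molecules. The barrier of this step: 29.6 kcal/mol at B3LYP/def2-SVP; 24.7 kcal/mol at B3LYP-D3(BJ)/def2-SVP; the move, -4.9 kcal/mol. In its class, 47 steps computed alike, the same change comes to -4.5 kcal/mol in the median and to between -6.1 kcal/mol and -3.6 kcal/mol in eight of ten: this step lies inside that span. In eight of ten or more of these steps the class's median, added to the barrier at B3LYP/def2-SVP, gave the barrier at B3LYP-D3(BJ)/def2-SVP to within 1.6 kcal/mol: on a next step of the class computed alike allow for that much. Left as it stands, this step's 29.6 kcal/mol at B3LYP/def2-SVP lies 4.9 kcal/mol from its barrier at B3LYP-D3(BJ)/def2-SVP; the class's median added gives a sum of 25.1 kcal/mol, 0.4 kcal/mol away: within the allowance. This step is itself among the 47 steps counted.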